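A: The groups on the reacting atoms can be read off the drawing: `[N:5]1(CCC[C@@H]1CN(C)C(c1c(OC)ccc(c1)S(=O)(=O)N)=O)CC.[CH3:3][Br:9]>>CC[N@+:5]1([CH3:3])CCC[C@@H]1CN(C)C(=O)c1cc(S(N)(=O)=O)ccc1OC.[Br-:9]`. The saturated ring of the substrate has five members. N5 sits in that ring and bears an ethyl group, and a ring carbon next to it carries the side chain with the amide group. C3 bears three hydrogens and Br9.

B: Which bonds change?

A: N5-C3 forms and C3-Br9 breaks. In the product N5 bears a positive formal charge and Br9 is bromide. As drawn, the step is a halide displacement at carbon by a tertiary amine.

B: What is the barrier, then, and does one number describe it? Which kind of energy, and counted from what?

A: For the numbers, gas-phase electronic energy is meant, counted from the isolated molecules, unless said otherwise. Both geometries and energies were obtained with OrbMol v2, a neural network potential. This step has an 11.0 kcal/mol barrier above the separate molecules, in electronic energy. The path was traced from a single starting conformer.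

B: And beyond bare electronic energy? What do low modes after Grimme mean?

A: Each vibration's entropy is placed between that of a harmonic oscillator and that of a free rotor, the softer the vibration the closer to the rotor, while zero-point energy and enthalpy stay harmonic. In free energy (298 K, 1 atm, low modes after Grimme), the barrier from the separated molecules stands 14.0 kcal/mol higher than in electronic energy. The step then has a 25.0 kcal/mol barrier above the separated molecules, in free energy.

B: What about the minimum in which the two partners lie together?

A: There this step has a 17.8 kcal/mol barrier above the two partners' complex, in electronic energy. The electronic barrier is 6.8 kcal/mol higher from the two partners' complex than from the isolated molecules. In free energy the step has a 19.5 kcal/mol barrier above the complex of the two partners, in free energy. The potential was fitted to ωB97M-V with def2-TZVPD.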